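On the drawing, an aryl group sits on one ring nitrogen of the reactant, a methyl group on one ring carbon and a carbonyl oxygen on the other: `CC(=O)Oc1cccc(-[n:7]2[n:4][c:5](C)[o:8][c:1]2=O)c1>>CC(=O)Oc1cccc([N-:7][N+:4]#[C:5]C)c1.O=[C:1]=[O:8]`. The step drawn here, read from left to right, is a loss of carbon dioxide from a 1,3,4-oxadiazol-2(3H)-one to a nitrile imine.

What is the reactant built from? It is a five-membered heterocycle joined to a benzene ring. The heterocycle holds two nitrogens, two carbons and one oxygen. Going round it, N7 is bonded to N4, N4 to C5 by a double bond, C5 to O8, O8 to C1, and C1 back to N7.

What stands on each of these atoms? N7 bears the benzene ring, and N4 bears no substituent. C5 bears the methyl group. C1 bears a doubly bonded oxygen, so it is a carbonyl carbon flanked by N7 and O8. O8 has only its two ring neighbours. On the benzene ring, an acetate ester group stands meta to the carbon bonded to N7, and it appears unchanged on the product side.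

Which bonds change? The bond C5-O8 breaks, and N7-C1 breaks as well. These are two bonds of the heterocycle, so it comes apart into two molecules. C5-N4, drawn as a double bond in the reactant, rises to a triple bond. C1-O8, drawn as a single bond in the reactant, rises to a double bond.

What is new in the products? One is carbon dioxide, in which C1 is doubly bonded to O8 and to the former carbonyl oxygen. The other is an open chain: C5, still bearing the methyl group, is triply bonded to N4, which carries a formal positive charge, and N7, still bearing the benzene ring, carries a formal negative charge.

Counted from the reactant at its lowest located minimum; in this class one molecule passes through the saddle point; all at B3LYP-D3(BJ)/def2-SVP in the gas phase, the geometries and harmonic frequencies too. Vibrations keep half a quantum each even at absolute zero: the zero-point energy; its change on the way to the saddle point goes into the barrier. This reaction's barrier: 53.3 kcal/mol in electronic energy, 49.7 kcal/mol with zero-point energy; the correction is -3.6 kcal/mol. Over 83 counted reactions of the class: a median of -3.3 kcal/mol, -3.6 kcal/mol to -3.0 kcal/mol for four in five. A margin of 0.3 kcal/mol around the electronic barrier less 3.3 kcal/mol took in at least four in five of these reactions: keep it for a further reaction. What the median correction gives here, 50.0 kcal/mol, misses the computed 49.7 kcal/mol by 0.3 kcal/mol: inside the margin.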